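I start from the drawing: `CCOc1ccc([C:7]2=[CH:3][C:6](=[O:5])[C:4](=[O:10])[O:1]2)cc1>>CCOc1ccc([C:7]([CH:3]=[C:6]=[O:5])=[O:1])cc1.[C-:4]#[O+:10]`.

The forecaster thought of a single concerted fragmentation of a five-membered cyclic dione. I read the drawing for myself before going on with that reasoning. The ring has five atoms: O1, C4, C6, C3 and C7. C4 carries O10. C6 carries O5. The para-ethoxyphenyl group stands on C7. Two bonds break, O1-C4 and C4-C6, and both of them end on C4. So C4 leaves the ring with O10 as carbon monoxide. O1 stays on C7, O5 stays on C6, and C3 keeps its hydrogen. No bond of the aryl ring or the ethoxy group changes as drawn. On the side that stays, O1-C7 rises to a double bond. C3-C7 drops to a single bond. C6-C3 rises to a double bond. That gives me two products: an open chain and carbon monoxide. I commit to this bookkeeping.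

The step drawn here, read from left to right, is a loss of carbon monoxide from a furan-2,3-dione to an alpha-oxoketene.

Back to the forecaster, and to the height of the barrier. The forecaster reasoned that the para-ethoxyphenyl group should help. It argued that the aryl ring would donate into the forming carbonyl on C7. It thought that this donation would stabilize a developing charge separation. The forecaster still expected no dramatic drop in the barrier.

Next come the two breaking bonds. The forecaster reasoned that C4-C6 should already be weak, since it joins two electron-poor carbons. It expected that bond to stretch furthest. The forecaster reasoned that O1-C4 should lag somewhat, since ester-type stabilization would hold it.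

Then the look of the transition state. The forecaster pictured both bonds clearly stretched there. It expected the departing carbon monoxide to be short of its final geometry. It judged that the transition state should be central, neither clearly early nor clearly late.

Now I go to the calculation, one question at a time. How high is the climb? Barriers are counted from the reactant at its lowest located minimum; unless something else is named they are given in electronic energy, in the gas phase, at ωB97M-V/def2-TZVP//B3LYP-D3(BJ)/def2-SVP. The calculation gives a barrier in electronic energy above the reactant at its lowest located minimum at ωB97M-V/def2-TZVP//B3LYP-D3(BJ)/def2-SVP in the gas phase that comes to 28.8 kcal/mol. The blind forecast of 35.0 kcal/mol for the barrier in electronic energy above the reactant at its lowest located minimum at ωB97M-V/def2-TZVP//B3LYP-D3(BJ)/def2-SVP in the gas phase lies 6.2 kcal/mol over the calculated value. For the step from end to end, I note a reaction energy in electronic energy between the separate, relaxed molecules of the two sides at ωB97M-V/def2-TZVP//B3LYP-D3(BJ)/def2-SVP in the gas phase that comes to 15.2 kcal/mol.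

I look at the saddle point next, and the optimised structure carries a single imaginary frequency of 246i cm-1. Of the stretching of the two breaking bonds in the imaginary mode, O1-C4 makes up 36%.

I take O1-C4 on its own. The path opens with O1-C4 measuring 1.39 Å at the reactant end of the path. Then comes O1-C4 measuring 2.07 Å at the transition state. The forecast of 1.75 Å for O1-C4 is 0.32 Å shorter than the calculated value.

Now C4-C6. Here I find C4-C6 measuring 1.56 Å at the reactant end of the path. Next comes C4-C6 measuring 2.10 Å at the transition state. The forecast of 2.05 Å for C4-C6 is 0.05 Å shorter than the calculated value and counts as a hit.

My final question is how far the bonds have come. Bond orders are Wiberg bond orders in the IAO basis and charges are IAO charges, at B3LYP-D3(BJ)/def2-SVP. For the departing pair I read a bond order of 0.25 for O1-C4 at the transition state and a bond order of 0.34 for C4-C6. In the chain that stays I read a bond order of 1.54 for O1-C7, a bond order of 1.46 for C6-C3 and a bond order of 1.18 for C3-C7. On the leaving carbon monoxide I read a bond order of 2.38 for C4-O10. O1-C4 stands at 75% of its change in bond order, and C4-C6 stands at 61% of its change in bond order. The two breaking bonds have made 68% of their change in bond order on average. The blind forecast that the transition state would be central does not hold: the transition state is late.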